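`COc1ccccc1[C:3]#[N+:9][O-:2].O=C[C:8](Cl)=[CH2:4]`

Five atoms make up the ring in which the bonds change: C3, N9 and O2 from one partner, C8 and C4 from the other. The reaction as drawn is `COc1ccccc1[C:3]#[N+:9][O-:2].O=C[C:8](Cl)=[CH2:4]>>COc1ccccc1[C:3]1=[N:9][O:2][CH2:4][C@@:8]1(Cl)C=O`. As drawn, from left to right, this step is a 1,3-dipolar cycloaddition of a nitrile oxide to an alkene.

On the left, `COc1ccccc1[C:3]#[N+:9][O-:2]` carries a benzene ring on C3, with a methoxy group on the ring carbon next to the point of attachment. It has a positive formal charge on N9 and a negative one on O2. Its partner `[CH2:4]=[C:8](Cl)C=O` holds a chlorine and an aldehyde group on C8, and C4 is its methylene end. Two bonds form, C3-C8 and O2-C4. N9 keeps both its neighbours, C3 and O2, so the chain C3, N9, O2 stays whole and its two ends take up C8 and C4. C8-C4 drops to a single bond. C3-N9 is drawn triple on the left and double on the right, and the right side carries no formal charges. C8 ends up with four different groups on it: the chlorine, the aldehyde group, C3 and C4.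

Anyone planning this step wants the position of the transition state, the height of the barrier and the energy between the two ends of the path. Energies are given in electronic energy at B3LYP-D3(BJ)/def2-SVP in the gas phase and a barrier is counted from the complex of the two partners, unless something else is named. Also, by bond order is meant the Wiberg bond order in the IAO basis, by charge the IAO charge.

Start with C3-C8 and O2-C4. The point at 4% of the stretch of the path in which the bonds change has an electronic energy at B3LYP-D3(BJ)/def2-SVP in the gas phase of 6.5 kcal/mol above the complex of the two partners, with 2.69 Å for C3-C8 (bond order 0.04), 2.38 Å for O2-C4 (0.10).

Where does the transition state lie? 42% of the stretch of the path in which the bonds change lies before the transition state. Early or late is judged here by the bond orders: on average the two forming bonds have come 33% of their way at the transition state (early under 40%, late over 60%), which makes it early; the place on the way, in per cent of the stretch, is a second measure.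

How high is the climb to it? The calculation finds a barrier of 15.1 kcal/mol at B3LYP-D3(BJ)/def2-SVP in the gas phase, in electronic energy, above the complex of the two partners. Beside it stands a barrier of 16.4 kcal/mol at ωB97M-V/def2-TZVP//B3LYP-D3(BJ)/def2-SVP in the gas phase, in electronic energy, above the complex of the two partners.

In the transition state the carbonyl group on C8 is s-trans, with its oxygen on the side of its bond to C8 away from the double bond C8-C4.

Now C3-C8 and O2-C4 again, on the far side of the transition state. The point at 76% of the stretch of the path in which the bonds change has an electronic energy at B3LYP-D3(BJ)/def2-SVP in the gas phase of 0.4 kcal/mol below the complex of the two partners, with 1.91 Å for C3-C8 (bond order 0.65), 1.65 Å for O2-C4 (0.78).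

The path goes on beyond the point at 76% of that stretch: the energy there is still 27.1 kcal/mol above the minimum at the product end of the path. Over the whole step there is a -27.5 kcal/mol reaction energy at B3LYP-D3(BJ)/def2-SVP in the gas phase, in electronic energy, between the minima at the two ends of the path. On the same geometries the more reliable ωB97M-V/def2-TZVP gives this step a reaction energy of -35.2 kcal/mol.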